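I start with what both reactions share. Both reactants are rings of six atoms with two methyl groups on one carbon. Each ring opens in one step, and I write the two reactions down. The hydrogen member runs `C[C:6]1(C)[CH:7]=[CH:5][CH:8]=[CH:4][S:9]1>>C[C:6](C)=[CH:7]/[CH:5]=[CH:8]\[CH:4]=[S:9]`. The chloro member runs `C[C:6]1(C)[S:9][CH:4]=[CH:8][CH:5]=[C:7]1Cl>>C[C:6](C)=[C:7](Cl)/[CH:5]=[CH:8]\[CH:4]=[S:9]`.

I read the bonds off the drawings. S9-C6 breaks, and no new bond forms. The ring is gone, and an open chain remains with a carbon-sulfur double bond at one end. S9-C4 rises to a double bond. C6-C7 rises to a double bond. C5-C8 rises to a double bond. C7-C5 drops to a single bond. C8-C4 drops to a single bond. All of that is common to the pair.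

One thing differs: the group on C7. It is a hydrogen in one member and a chloro group in the other. C7 is bonded to C6, and C6 loses a bond. The change therefore sits right next to the breaking bond.

I have four questions. What does the chloro group do to the barrier? How long is the breaking bond at the saddle point? What charges sit on its two atoms? Where does each reaction end?

I fix my convention now: unless the sentence names something else, read every energy as electronic energy at ωB97M-V/def2-TZVP on geometries from B3LYP-D3(BJ)/def2-SVP in the gas phase and every barrier as measured from the reactant at its lowest located minimum. The barrier comes straight away. Going from the hydrogen member to the chloro member raises the barrier in electronic energy above the reactant at its lowest located minimum at ωB97M-V/def2-TZVP//B3LYP-D3(BJ)/def2-SVP in the gas phase by 1.5 kcal/mol, from 30.9 kcal/mol to 32.4 kcal/mol.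

Next I go to the saddle points. Just one bond breaks, and I take it now. For what comes, bond orders are Wiberg bond orders in the IAO basis and charges are IAO charges, at B3LYP-D3(BJ)/def2-SVP. S9-C6 at the transition state of the hydrogen member, 2.65 Å, and that bond at the transition state of the chloro member, 2.66 Å, are about the same.

How far along the path does each saddle point stand? The transition state is late in both members.

Now the two ends of the breaking bond. I note S9 with a charge of -0.07 e at the transition state of the hydrogen member and C6 with a charge of 0.13 e. Then I note S9 with a charge of -0.05 e at the transition state of the chloro member and C6 with a charge of 0.11 e.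

I move on to the end of the path. The reaction energy in electronic energy between the reactant and the product, each at its lowest located minimum at ωB97M-V/def2-TZVP//B3LYP-D3(BJ)/def2-SVP in the gas phase for the hydrogen member, 17.2 kcal/mol, is lower than that for the chloro member, 20.1 kcal/mol.

One check remains, the two barriers from the geometry calculation itself. The barrier in electronic energy above the reactant at its lowest located minimum at B3LYP-D3(BJ)/def2-SVP in the gas phase for the chloro member, 24.3 kcal/mol, is higher than that for the hydrogen member, 22.6 kcal/mol.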